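`c1ccc([N+:5](=[CH2:7])[O-:3])cc1.c1coc([C:2]#[CH:8])n1`

What does replacing the oxazol-2-yl group on C2 of the alkyne by a (methoxycarbonyl)methyl group do to its cycloaddition with a nitrone?

The first member is drawn as `c1ccc([N+:5](=[CH2:7])[O-:3])cc1.c1coc([C:2]#[CH:8])n1>>c1ccc([N:5]2[CH2:7][C:2](c3ncco3)=[CH:8][O:3]2)cc1`. In the nitrone, C7 is a methylene end doubly bonded to N5, which also carries O3 and the phenyl group. In the alkyne, C8 is the terminal carbon with its hydrogen. The group that varies sits directly on C2, an atom that gains a bond. In the oxazol-2-yl member, C2 is joined to the ring carbon between the ring oxygen and the ring nitrogen. The alkyne of the second member is `[CH:8]#[C:2]CC(=O)OC`, where a methylene stands between C2 and the ester group. Both reactions form two bonds, C7-C2 and O3-C8, and give a five-membered ring that holds N5 and O3.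

The forecaster reasoned that the filled orbital of the nitrone would meet the empty orbital of the alkyne. It reasoned that a lower empty orbital should lower the barrier. The forecaster judged that the saturated carbon would insulate the ester group from the triple bond, and that this alkyne would behave as an alkyl-substituted one. The forecaster argued that the oxazol-2-yl ring would be conjugated with the triple bond and would lower its empty orbital. The forecaster judged that this gain would outweigh the distortion cost of that conjugation. The forecaster concluded that the oxazol-2-yl alkyne would react through the lower barrier, and it guessed a size for the gap.

Unless something else is named, an energy here is an electronic energy at ωB97M-V/def2-TZVP on geometries from B3LYP-D3(BJ)/def2-SVP in the gas phase and a barrier is counted from the separated molecules. The blind forecast that the oxazol-2-yl member would have the lower barrier holds: the barrier in electronic energy above the separated molecules at ωB97M-V/def2-TZVP//B3LYP-D3(BJ)/def2-SVP in the gas phase for the (methoxycarbonyl)methyl member, 8.1 kcal/mol, is higher than that for the oxazol-2-yl member, 5.2 kcal/mol. As to size, the blind forecast of 2.0 kcal/mol for the gap by which the oxazol-2-yl member would lie below the other, both barriers taken in electronic energy above the separated molecules at ωB97M-V/def2-TZVP//B3LYP-D3(BJ)/def2-SVP in the gas phase, came out 0.9 kcal/mol too small, which counts as a hit. In the calculation, the barrier in electronic energy above the separated molecules at ωB97M-V/def2-TZVP//B3LYP-D3(BJ)/def2-SVP in the gas phase of the oxazol-2-yl member lies 2.9 kcal/mol below that of the (methoxycarbonyl)methyl member.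

Now the transition states. By bond order is meant the Wiberg bond order in the IAO basis, by charge the IAO charge, at B3LYP-D3(BJ)/def2-SVP. The transition state is early in both members. C7-C2 is the new bond on the carbon bearing the varied group, and it is the one to inspect next. In the optimised structures, C7-C2 at the transition state of the oxazol-2-yl member, 2.25 Å, is longer than that bond at the transition state of the (methoxycarbonyl)methyl member, 2.19 Å. O3-C8 forms at C8, the neighbour of C2. The two members are about the same in the O3-C8 distance, the charge on C7 and the charge on O3, all at the transition state. Within the oxazol-2-yl member, C7-C2 and O3-C8 are about equally far along at the transition state of the oxazol-2-yl member.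

The two alkyne carbons remain to compare. On the substituted one, the charge on C2 at the transition state of the (methoxycarbonyl)methyl member, -0.08 e, is more positive than that at the transition state of the oxazol-2-yl member, -0.11 e. On the terminal one, the charge on C8 at the transition state of the (methoxycarbonyl)methyl member, -0.15 e, is more negative than that at the transition state of the oxazol-2-yl member, -0.12 e.

The step ends in the five-membered ring, and for it the reaction energy in electronic energy between the separate, relaxed molecules of the two sides at ωB97M-V/def2-TZVP//B3LYP-D3(BJ)/def2-SVP in the gas phase for the (methoxycarbonyl)methyl member, -54.2 kcal/mol, is higher than that for the oxazol-2-yl member, -59.5 kcal/mol. Finally, the barrier in electronic energy above the separated molecules at B3LYP-D3(BJ)/def2-SVP in the gas phase for the oxazol-2-yl member, 0.4 kcal/mol, is lower than that for the (methoxycarbonyl)methyl member, 2.4 kcal/mol.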